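`C[C:7]1([CH:6]=[O:9])N[CH:4]1[OH:1]`

Notes to self on the ring of atoms in which the bonds change. Going round it: H1, O1, C4, C7, C6, O9, and back to H1. At the saddle point these reacting atoms form a ring of six. The whole step is `C[C:7]1([CH:6]=[O:9])N[CH:4]1[OH:1]>>C/[C:7](N[CH:4]=[O:1])=[CH:6]/[OH:9]`.

Reading the reactant `C[C:7]1([CH:6]=[O:9])N[CH:4]1[OH:1]`: C7 and C4 sit with the nitrogen in a three-membered ring as drawn. C7 also carries a methyl group and the aldehyde group made of C6 and O9. C4 carries the hydroxyl group made of O1 and H1.

What must happen to reach `C/[C:7](N[CH:4]=[O:1])=[CH:6]/[OH:9]`? O1-H1 breaks and O9-H1 forms, so the hydrogen changes oxygen. C7-C4 breaks, which opens the small ring while the nitrogen stays bonded to both carbons. C4-O1 rises to a double bond, C7-C6 rises to a double bond, and C6-O9 drops to a single bond. One bond forms and two break; three only change order. The product is an open chain with a formyl group on nitrogen and a hydroxyl group on the new carbon-carbon double bond.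

The saddle point and the minima on both sides were optimised at B3LYP-D3(BJ)/def2-SVP; every other level is a single point on those geometries.

Open questions. How high is the barrier at the geometry's own level? What does each other level give for the same saddle point? How does the number move against the geometry's own level?

Convention before any energy: barriers are counted from the minimum at the reactant end of the path; unless something else is named they are given in electronic energy, in the gas phase, at B3LYP-D3(BJ)/def2-SVP.

Barriers, one level after another: on the geometries optimised at B3LYP-D3(BJ)/def2-SVP, the saddle point's and those of the minima on both sides, the barrier in electronic energy above the minimum at the reactant end of the path in the gas phase comes to 7.0 kcal/mol at B3LYP-D3(BJ)/def2-SVP, 6.9 kcal/mol at B3LYP/def2-SVP, 10.5 kcal/mol at M06-2X/def2-TZVP and 10.7 kcal/mol at ωB97M-V/def2-TZVP.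

Reaction energies next. At the geometry's own level the step has a -23.1 kcal/mol reaction energy in electronic energy between the minima at the two ends of the path at B3LYP-D3(BJ)/def2-SVP in the gas phase. The next level yields a -23.6 kcal/mol reaction energy in electronic energy between the minima at the two ends of the path at B3LYP/def2-SVP//B3LYP-D3(BJ)/def2-SVP in the gas phase. Then comes a -19.5 kcal/mol reaction energy in electronic energy between the minima at the two ends of the path at M06-2X/def2-TZVP//B3LYP-D3(BJ)/def2-SVP in the gas phase. The remaining level has a -20.2 kcal/mol reaction energy in electronic energy between the minima at the two ends of the path at ωB97M-V/def2-TZVP//B3LYP-D3(BJ)/def2-SVP in the gas phase.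

Now the shifts of the barrier, same order of levels. In electronic energy in the gas phase, the change from B3LYP-D3(BJ)/def2-SVP to B3LYP/def2-SVP//B3LYP-D3(BJ)/def2-SVP moves the barrier, counted from the minimum at the reactant end of the path, by 0.1 kcal/mol, which counts as about the same. In electronic energy in the gas phase, the change from B3LYP-D3(BJ)/def2-SVP to M06-2X/def2-TZVP//B3LYP-D3(BJ)/def2-SVP raises the barrier, counted from the minimum at the reactant end of the path, by 3.5 kcal/mol. In electronic energy in the gas phase, the change from B3LYP-D3(BJ)/def2-SVP to ωB97M-V/def2-TZVP//B3LYP-D3(BJ)/def2-SVP raises the barrier, counted from the minimum at the reactant end of the path, by 3.7 kcal/mol.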